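At the saddle point of `FC(F)(F)[C@H:6]([C@H:5](F)[CH:9]=[CH2:3])[CH:2]=[CH2:4]>>FC(F)(F)/[CH:6]=[CH:2]\[CH2:4][CH2:3]/[CH:9]=[CH:5]/F`, the reacting atoms form a ring of six, C3, C9, C5, C6, C2 and C4, and its shape is a chair. Now the left side of the drawing, atom by atom. C6 carries the trifluoromethyl group and C5 carries the fluorine. C6 also holds the vinyl group made of C2 and C4, and C5 holds the vinyl group made of C9 and C3. Comparing the two sides, C3-C4 forms and C5-C6 breaks. C9-C5 rises to a double bond, and C6-C2 rises to a double bond. C3-C9 drops to a single bond, and C2-C4 drops to a single bond. The product keeps the fluorine on C5 and the trifluoromethyl group on C6, now at the two ends of an open chain.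

The step drawn here, read from left to right, is a Cope rearrangement.

The saddle point and the minima on both sides were optimised at B3LYP-D3(BJ)/def2-SVP, in gas phase. Every other level in these notes is a single point on those geometries. What do I want to pin down? How high is the barrier at the level of the geometries, and what is the reaction energy there? What does each other level give for both, and how large is each shift?

Unless something else is named, barriers are counted from the reactant at its lowest located minimum and given in electronic energy, in the gas phase, at B3LYP-D3(BJ)/def2-SVP. The calculation gives a 32.9 kcal/mol barrier in electronic energy above the reactant at its lowest located minimum at B3LYP-D3(BJ)/def2-SVP in the gas phase. Alongside it stands a -0.6 kcal/mol reaction energy in electronic energy between the reactant and the product, each at its lowest located minimum at B3LYP-D3(BJ)/def2-SVP in the gas phase.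

Now the other levels, one functional after another, one basis set after another. I start with the single point that keeps the basis set of the geometries, and it has a 36.0 kcal/mol barrier in electronic energy above the reactant at its lowest located minimum at B3LYP/def2-SVP//B3LYP-D3(BJ)/def2-SVP in the gas phase. From B3LYP-D3(BJ)/def2-SVP to B3LYP/def2-SVP//B3LYP-D3(BJ)/def2-SVP the barrier, counted from the reactant at its lowest located minimum, rises by 3.1 kcal/mol; both barriers are in electronic energy in the gas phase. The same single point carries a -1.2 kcal/mol reaction energy in electronic energy between the reactant and the product, each at its lowest located minimum at B3LYP/def2-SVP//B3LYP-D3(BJ)/def2-SVP in the gas phase.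

Next I keep the functional of the geometries and change the basis set, which brings a 33.4 kcal/mol barrier in electronic energy above the reactant at its lowest located minimum at B3LYP-D3(BJ)/def2-TZVP//B3LYP-D3(BJ)/def2-SVP in the gas phase. From B3LYP-D3(BJ)/def2-SVP to B3LYP-D3(BJ)/def2-TZVP//B3LYP-D3(BJ)/def2-SVP the barrier, counted from the reactant at its lowest located minimum, moves by 0.5 kcal/mol: the two values count as about the same; both barriers are in electronic energy in the gas phase. Beside that barrier stands a -1.6 kcal/mol reaction energy in electronic energy between the reactant and the product, each at its lowest located minimum at B3LYP-D3(BJ)/def2-TZVP//B3LYP-D3(BJ)/def2-SVP in the gas phase.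

Then a second functional, in two basis sets. The first of the two brings a 37.8 kcal/mol barrier in electronic energy above the reactant at its lowest located minimum at M06-2X/6-311+G(d,p)//B3LYP-D3(BJ)/def2-SVP in the gas phase. From B3LYP-D3(BJ)/def2-SVP to M06-2X/6-311+G(d,p)//B3LYP-D3(BJ)/def2-SVP the barrier, counted from the reactant at its lowest located minimum, rises by 4.9 kcal/mol; both barriers are in electronic energy in the gas phase. This single point comes with a 0.4 kcal/mol reaction energy in electronic energy between the reactant and the product, each at its lowest located minimum at M06-2X/6-311+G(d,p)//B3LYP-D3(BJ)/def2-SVP in the gas phase.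

The second basis set gives a 38.3 kcal/mol barrier in electronic energy above the reactant at its lowest located minimum at M06-2X/def2-TZVP//B3LYP-D3(BJ)/def2-SVP in the gas phase. From B3LYP-D3(BJ)/def2-SVP to M06-2X/def2-TZVP//B3LYP-D3(BJ)/def2-SVP the barrier, counted from the reactant at its lowest located minimum, rises by 5.4 kcal/mol; both barriers are in electronic energy in the gas phase. Its partner is a 0.0 kcal/mol reaction energy in electronic energy between the reactant and the product, each at its lowest located minimum at M06-2X/def2-TZVP//B3LYP-D3(BJ)/def2-SVP in the gas phase.

Last comes a third functional, with a 39.8 kcal/mol barrier in electronic energy above the reactant at its lowest located minimum at ωB97X-D/def2-TZVP//B3LYP-D3(BJ)/def2-SVP in the gas phase. From B3LYP-D3(BJ)/def2-SVP to ωB97X-D/def2-TZVP//B3LYP-D3(BJ)/def2-SVP the barrier, counted from the reactant at its lowest located minimum, rises by 6.9 kcal/mol; both barriers are in electronic energy in the gas phase. That single point closes with a -2.1 kcal/mol reaction energy in electronic energy between the reactant and the product, each at its lowest located minimum at ωB97X-D/def2-TZVP//B3LYP-D3(BJ)/def2-SVP in the gas phase.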